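`C/[N:6]=[N+:9](\C)[N-:4]C(=O)C(F)(F)F.Cl[C:3]#[CH:8]`

The ring in which the bonds change has five atoms: N6, N9 and N4 from one molecule, C3 and C8 from the other, as drawn in `C/[N:6]=[N+:9](\C)[N-:4]C(=O)C(F)(F)F.Cl[C:3]#[CH:8]>>C[N:6]1[N:9](C)[N:4](C(=O)C(F)(F)F)[CH:8]=[C:3]1Cl`. As drawn, from left to right, this step is a 1,3-dipolar cycloaddition of an azimine to an alkyne. On the left stand two separate molecules. One is an open chain of three nitrogens in the order N6, N9, N4, with a double bond between N6 and N9. N9 carries the formal positive charge and a methyl group, and N4 carries the formal negative charge. The other molecule is chloroacetylene, a small alkyne with its triple bond between C3 and C8. On the right stands one neutral molecule, a five-membered ring of three nitrogens and two carbons. Two bonds are new on this side, and none is gone. N6-C3 forms between the chain end that carries a methyl group and the alkyne carbon that carries chlorine. N4-C8 closes the ring between the chain end that carries the trifluoroacetyl group and the alkyne carbon that carries hydrogen. N6-N9 drops to a single bond. C3-C8 drops to a double bond. The class is one in which two molecules become one; the two reaction energies told here are taken between the separate, relaxed molecules of the two sides, as the product side's energy less the reactant side's; everything here is at B3LYP-D3(BJ)/def2-SVP in the gas phase, the geometries and harmonic frequencies too; free energies are for ideal gases at 298.15 K, each species at 1 atm. This step's reaction energy is -69.6 kcal/mol in electronic energy and -52.6 kcal/mol in free energy: a correction of +17.0 kcal/mol. +14.3 kcal/mol is the entropy term by itself: two freely moving molecules have become one, which trades translation and rotation for vibration; zero-point energy and thermal enthalpy make up the other +2.7 kcal/mol of the correction. Over all 22,021 computed steps in which two molecules become one, whatever their class, none larger than 28 non-hydrogen atoms, the correction has a median of +18.1 kcal/mol, and four in five lie between +16.1 kcal/mol and +19.7 kcal/mol; a step of an unknown class can go by this: add 18.1 kcal/mol to its electronic reaction energy, give or take 2.0 kcal/mol. That count is mostly of cycloadditions, though, and a whole class of any kind can lie outside its margin, often at about 15 kcal/mol. Counting this class alone, 413 steps give a median correction of +17.3 kcal/mol, four in five between +15.5 kcal/mol and +18.9 kcal/mol; the step told here stands inside that range. To estimate the reaction energy in free energy of a further step of this class, add 17.3 kcal/mol to its electronic reaction energy and allow 1.8 kcal/mol (how far that range reaches from its median); what the margin covers is the correction's spread, not the error of a reaction energy. Here the rule by the count of molecules yields -51.5 kcal/mol and the calculation -52.6 kcal/mol: a gap of 1.1 kcal/mol, inside that rule's margin of 2.0 kcal/mol. With the class's median instead, -69.6 kcal/mol plus 17.3 kcal/mol makes -52.3 kcal/mol, 0.3 kcal/mol away from the computed -52.6 kcal/mol, inside the class's margin of 1.8 kcal/mol; of the two the class's rule lands nearer. On the same geometries the more reliable ωB97M-V/def2-TZVP gives this step an electronic reaction energy of -66.9 kcal/mol.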